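`C/[CH:8]=[C:3](\O)[NH:9][CH:4]=O`

The bonds change within a ring of four atoms: C4, C8, C3 and N9. In the reactant `C/[CH:8]=[C:3](\O)[NH:9][CH:4]=O` the carbonyl carbon C4 is bonded to N9, N9 to C3, and C3 is doubly bonded to C8, which bears a methyl group. In the product `[H]/[N:9]=[C:3](\O)[CH:8](C)[CH:4]=O` C4 is bonded to C8. Between the two pictures C4-C8 forms and N9-C4 breaks, while N9-C3 rises to a double bond and C3-C8 drops to a single bond. The whole reaction is `C/[CH:8]=[C:3](\O)[NH:9][CH:4]=O>>[H]/[N:9]=[C:3](\O)[CH:8](C)[CH:4]=O`. In the second member, `C/[CH:8]=[C:3](\O)[NH:9][C:4](=O)O>>[H]/[N:9]=[C:3](\O)[CH:8](C)[C:4](=O)O`, the hydrogen on C4 is replaced by a hydroxy group, and nothing else is altered. The varied position is thus an atom that belongs to both the forming and the breaking bond. What does the exchange do to the barrier? What does it do to the charges on the two carbons that become bonded, and to the extent of bond change at the saddle point?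

On the energies, barriers are counted from the reactant as the data set optimised it on its own; unless something else is named they are given in electronic energy, in the gas phase, at B3LYP-D3/TZVP. The energies are the RGD1 data set's own, at B3LYP-D3/TZVP; the set assigned each saddle point to its reaction with a trained classifier and reports no path followed from any of them at a DFT level; bond orders and charges are ours, at B3LYP-D3(BJ)/def2-SVP on the data set's geometries. The calculation gives the effect of the exchange directly: from the hydrogen member to the hydroxy member the barrier in electronic energy at B3LYP-D3/TZVP in the gas phase (above the reactant as the data set optimised it on its own) goes up by 12.0 kcal/mol, from 50.3 kcal/mol to 62.3 kcal/mol.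

The two transition states are now set side by side; by bond order is meant the Wiberg bond order in the IAO basis, by charge the IAO charge, at B3LYP-D3(BJ)/def2-SVP on the data set's geometries. The hydroxy group stands on C4. The bonds to ask about are C4-C8 and N9-C4, both of which involve this atom. For the hydrogen member the calculation finds that the two forming and breaking bonds have made 48% of their change in bond order on average at the transition state of the hydrogen member. For the hydroxy member it finds that the two forming and breaking bonds have made 43% of their change in bond order on average at the transition state of the hydroxy member. As to position, the transition state is central in both members. Next comes the charge on the substituted carbon itself, where the calculation finds that the charge on C4 at the transition state of the hydrogen member, 0.28 e, is more negative than that at the transition state of the hydroxy member, 0.55 e. Its bonding partner C8 is the other atom to examine, and there the charge on C8 at the transition state of the hydroxy member, -0.30 e, is more negative than that at the transition state of the hydrogen member, -0.26 e. For the remaining quantities of the four-membered ring, the two members are about the same in the charge on N9 and the synchronicity, all at the transition state. On the product side the calculation finds that the reaction energy in electronic energy at B3LYP-D3/TZVP in the gas phase (between the molecules of the two sides, each as the data set optimised it on its own) for the hydrogen member, 3.7 kcal/mol, is higher than that for the hydroxy member, -2.0 kcal/mol.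

Which charge on C8 at the transition state goes with the lower barrier in this pair? In this pair the lower barrier in electronic energy at B3LYP-D3/TZVP in the gas phase goes with the less negative charge on C8 at the transition state.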